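I believe a drawing only once I have walked round it atom by atom. Two drawings wait for that walk: `C[O:4][C@@H:11]1[C@H](CO)[CH2:5]1>>C[O+:4]=[C-:11][C@H](CO)[CH3:5]` and `C=[C:9]([O:12]O)/[CH:8]=[C:1](\C)N>>C=[C:9]=[CH:8][C:1](C)(N)[O:12]O`. They share no molecule, and each gets a tour of its own.

The first reaction starts from `C[O:4][C@@H:11]1[C@H](CO)[CH2:5]1`. The molecule is a ring of three carbons with substituents on two neighbouring ring positions. C11 carries the methoxy group through O4, and it carries one hydrogen, H11. The unlabelled ring carbon next to it bears a hydroxymethyl group and a hydrogen of its own. C5 is the methylene member of the ring, joined to both other ring carbons. I count the ten bonds to hydrogen by hand: three in the methyl of the methoxy group, one on C11, two on C5, one on the unlabelled ring carbon, two in the methylene of the side chain, one on the hydroxyl oxygen.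

Now the two sides of the arrow. C11-H11 breaks, C11-C5 breaks, and C5-H11 forms: two bonds are lost and one is new. The ring is gone in `C[O+:4]=[C-:11][C@H](CO)[CH3:5]`. C5, holding H11 beside its own two hydrogens, is a methyl group on the carbon that still bears the hydroxymethyl group. C11 keeps no hydrogen and has two neighbours, O4 and that same carbon. O4-C11 rises to a double bond, and the drawing writes a positive formal charge on O4 and a negative one on C11. At the saddle point three of the four named atoms, C11, H11 and C5, form a ring, while the changing bond to O4 lies outside it.

The level is ωB97M-V/def2-TZVP on geometries from B3LYP-D3(BJ)/def2-SVP in the gas phase throughout; each barrier is counted from the minimum at the reactant end of the path. A frequency calculation at B3LYP-D3(BJ)/def2-SVP gives the zero-point and thermal terms; the temperature is 298.15 K. The barrier of the first reaction, kind by kind, in kcal/mol: 60.1 (electronic energy), 56.2 (with zero-point energy), 56.4 (enthalpy), 56.1 (free energy, harmonic, 1 atm), 56.1 (free energy, low modes after Grimme, 1 M).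

The second reaction starts from `C=[C:9]([O:12]O)/[CH:8]=[C:1](\C)N`, an open chain with two carbon-carbon double bonds and one single bond between them. C9 is doubly bonded to an unlabelled terminal methylene, singly bonded to C8, and holds the hydroperoxy group through O12. C8 has one hydrogen and is doubly bonded to C1. C1 carries a methyl group and an amino group. Again I count the bonds to hydrogen by hand, nine of them: two on the terminal methylene, one on C8, three in the methyl group, two on nitrogen, one at the end of the hydroperoxy group.

C9-O12 breaks and C1-O12 forms: the hydroperoxy group leaves one end of the three-carbon unit and lands on the other end, its oxygen-oxygen bond drawn intact on both sides of the arrow. C1-C8 drops to a single bond. C9-C8 rises to a double bond. In `C=[C:9]=[CH:8][C:1](C)(N)[O:12]O` C9 has two double bonds, one to the terminal methylene and one to C8, an allene unit that the starting chain lacks. C1 now has four single bonds, to C8, to the methyl carbon, to the amino nitrogen and to O12. The reacting atoms C1, C8, C9 and O12 form a ring of four atoms at the transition state.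

The second reaction's barrier in kcal/mol: electronic energy 55.7; with zero-point energy 53.5; enthalpy 53.3; free energy (harmonic, 1 atm) 55.0; free energy (low modes after Grimme, 1 M) 54.3. A move of the standard state from 1 atm to 1 M changes neither free-energy barrier: one species goes in and one saddle point comes out in each reaction. The low modes' treatment after Grimme moves the first reaction's barrier by 0.0 and the second's by -0.7 kcal/mol in the last step, apart from the standard state.

Side by side, the drawings have something in common. Each moves one group from one carbon to another, and each redraws the bonding around the carbon that the group leaves. The differences are many. The first product is drawn with formal charges, the second without. A carbon-carbon single bond is given up in the ring opening, whereas the carbon skeleton of the open chain stays connected. The hydrogen hops to a directly bonded neighbour; the oxygen goes to a carbon two bonds along. What moves is a bare hydrogen in the ring opening and an oxygen with a hydroxyl group on it in the open chain.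

Read off the lists of changing bonds, in the first reaction a hydrogen is among the atoms whose bonds form or break, in the second reaction none is; both start from one molecule and end as one. H11 goes from carbon to carbon inside one molecule, and the first reaction's zero-point step, -3.9 kcal/mol, lies between the first and the last tenth of the 830 reactions from one molecule, where a hydrogen goes from carbon to carbon: median -3.7, first and last tenth -5.2 and -2.7 kcal/mol. For the oxygen shift across C1, C8, C9 and O12, the second reaction's zero-point step, -2.2 kcal/mol, lies between the first and the last tenth of the 2,894 reactions from one molecule with no hydrogen among the atoms whose bonds form or break, whose changing bonds close a ring of four: median -1.9, first and last tenth -3.3 and -0.8 kcal/mol. Put the hydrogen shift beside the oxygen shift: zero-point energy shifts the first reaction's barrier by -3.9 and the second reaction's by -2.2 kcal/mol; 1.7 kcal/mol lies between the two steps, and the lower one is the first reaction's. Back to the bonds to hydrogen counted off the drawings: the first reaction has ten modes above 2,500 cm-1 in the reactant and nine at the saddle point; the second has nine and nine; in both the first count equals the number of bonds to hydrogen atoms. C11-H11 breaks and C5-H11 forms in the hydrogen shift, and in the computed split the modes above 2,500 cm-1 move the first reaction's barrier by -4.3 and the second's by -0.2 kcal/mol: the first reaction's part is the lower by 4.1 kcal/mol; all other modes together move the first's by +0.4 and the second's by -2.0 kcal/mol. In the calculations, the zero-point step is the lower where a hydrogen is among the atoms whose bonds form or break, as in 79 of 100 pairs of this kind. The modes above 2,500 cm-1 are the stretches of the bonds to hydrogen; in the first reaction the hydrogen whose bond breaks has no such stretch at the saddle point, and that stretch's zero-point energy comes off the barrier. Finally, for the ring opening and the hydroperoxy shift side by side, the first reaction's barrier is the higher in both: by 4.4 kcal/mol in electronic energy and by 1.8 kcal/mol in free energy (low modes after Grimme, 1 M), a gap narrower by 2.6 kcal/mol.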